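Notes to self, for later. The forecaster could see the structures, the bonds that change, the level, the medium and what was asked, and it could see no number of the calculation: no energy, no length, no charge.

The step as drawn: `[F:6][C:9][F:5].CCC[C:7]#[C:1]CC>>CCC[C:7]1=[C:1](CC)[C@@:9]1([F:6])[F:5]`. As drawn, from left to right, this step is an addition of a singlet carbene to an alkyne (a cyclopropene forms). Partner A is `[F:6][C:9][F:5]`, which bears F5, F6 and C9, and partner B is `CC[C:1]#[C:7]CCC`, which bears C1 and C7.

Reading the drawing: C9 carries F5 and F6 and is bonded to nothing else. C1 carries an ethyl group, C7 carries a propyl group, and a triple bond joins the two. Two bonds form, C9-C1 and C9-C7. The product as drawn holds a three-membered ring with a double bond in it and two fluorines on one ring carbon.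

The forecaster reasoned that the two fluorines would donate lone-pair density into the empty p orbital of the carbene. That should make the carbene less reactive and raise the barrier. The forecaster assumed that the carbene would stay electrophilic, and it reasoned that its empty orbital would seek the pi electrons of the alkyne. The forecaster argued that a triple bond would be a poorer partner than a double bond, with its pi electrons held more tightly. The barrier was therefore expected to stand above that for a simple alkene.

For the geometry, the forecaster pictured a tilted approach. The empty orbital of the carbene would overlap one alkyne carbon first, and its filled orbital would point toward the other. That should give an asymmetric transition state even for a nearly symmetric alkyne. The forecaster expected the shorter forming bond at C1 because the slightly smaller ethyl group should leave that carbon more open; it expected the longer one at C7. The forecaster reasoned that a strongly exothermic ring closure would put the transition state well before the geometry of the product. Both forming bonds should then still be longer than the final ring bonds, and the forecaster concluded that the transition state would be early.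

Now the calculation, one item at a time. The path has a single stage. Start on the ethyl side, where the optimised structure has a C9-C1 distance of 1.97 Å at the transition state, and the forecast of 2.25 Å for C9-C1 is 0.28 Å longer than the calculated value. On the propyl side the saddle point shows a C9-C7 distance of 2.46 Å. The forecast of 2.55 Å for C9-C7 is 0.09 Å longer than the calculated value and counts as a hit. For comparison, the ring has a C9-C1 distance of 1.45 Å at the product end of the path and a C9-C7 distance of 1.45 Å.

How far have these bonds come? The bond orders are of Wiberg's kind, in the IAO basis and the charges are IAO charges, at B3LYP-D3(BJ)/def2-SVP. At the saddle point the two forming bonds appear as C9-C1 with a bond order of 0.40 at the transition state and C9-C7 with a bond order of 0.31. The existing bonds appear as C1-C7 with a bond order of 2.40, F6-C9 with a bond order of 1.03 and C9-F5 with a bond order of 1.03. Measured along the path, C9-C1 has made 37% of its change in bond order, and C9-C7 has made 29% of its change in bond order. On average the two forming bonds stand at 33% of their change in bond order. On the question of where the saddle point stands, the blind forecast that the transition state would be early holds: the transition state is early.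

Next, the electrons. Between the two molecules, partner B has given up 0.18 e of charge at the transition state, and partner A has taken up 0.18 e of charge at the transition state. The carbene carbon carries 0.34 e on C9 at the reactant end of the path, then 0.30 e on C9 at the transition state.

For the energies from here on, the level is ωB97M-V/def2-TZVP//B3LYP-D3(BJ)/def2-SVP in the gas phase and the energies are given in enthalpy, unless something else is named; a barrier is counted from the complex of the two partners. Partner B brings the HOMO of partner B at -6.7 eV at B3LYP-D3(BJ)/def2-SVP and the LUMO of partner B at 1.2 eV at B3LYP-D3(BJ)/def2-SVP. Partner A brings the HOMO of partner A at -8.2 eV at B3LYP-D3(BJ)/def2-SVP and the LUMO of partner A at -2.4 eV at B3LYP-D3(BJ)/def2-SVP. Across the two partners, the gap from the HOMO of partner B to the LUMO of partner A at B3LYP-D3(BJ)/def2-SVP, 4.3 eV, is smaller than the gap from the HOMO of partner A to the LUMO of partner B at B3LYP-D3(BJ)/def2-SVP, 9.4 eV.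

What does it cost to bend the partners into shape? The electronic distortion energy of partner B at B3LYP-D3(BJ)/def2-SVP in the gas phase, 6.7 kcal/mol, is larger than that of partner A, 1.3 kcal/mol. Against that cost stands an electronic interaction energy of -8.2 kcal/mol between the two distorted partners at the transition state at B3LYP-D3(BJ)/def2-SVP in the gas phase.

For the whole step the computed result is a -45.9 kcal/mol reaction energy in enthalpy between the minima at the two ends of the path at ωB97M-V/def2-TZVP//B3LYP-D3(BJ)/def2-SVP in the gas phase. What remains is the height, and here the path has a 9.0 kcal/mol barrier in enthalpy above the complex of the two partners at ωB97M-V/def2-TZVP//B3LYP-D3(BJ)/def2-SVP in the gas phase. The blind forecast of 12.0 kcal/mol for the barrier in enthalpy above the complex of the two partners at ωB97M-V/def2-TZVP//B3LYP-D3(BJ)/def2-SVP in the gas phase lies 3.0 kcal/mol over the calculated value.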